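`COC(OC)[C:3]#[N+:6][CH-:2][C:8](OC)=[CH2:1]`

Notes to self on this ring closure. One bond has to be made, C3-C1, and as drawn no bond is broken outright. The step as drawn: `COC(OC)[C:3]#[N+:6][CH-:2][C:8](OC)=[CH2:1]>>COC(OC)[C:3]1=[N:6][CH:2]=[C:8](OC)[CH2:1]1`. As drawn, from left to right, this step is a 1,5-electrocyclisation of a C-vinyl nitrile ylide.

Reading the left side atom by atom. C3 carries the dimethoxymethyl group and is triply bonded to N6, which bears the formal plus charge. N6 is joined to C2, a carbon with one hydrogen and the formal minus charge. C2 is joined to C8, which carries a methoxy group and is double-bonded to C1, the methylene end. That gives an open chain of five atoms, C3, N6, C2, C8, C1, with C3 and C1 as its two ends, so joining the ends closes a ring.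

Now the right side. The ring is five-membered, with four carbons and one nitrogen. C3 is double-bonded to N6 and has C1 as a new neighbour, and it keeps the dimethoxymethyl group. C8 keeps its methoxy group and is still double-bonded, but now to C2. In the drawing, C8-C1 drops to a single bond and C2-C8 rises to a double bond. C1 keeps its two hydrogens and now sits in the ring between C3 and C8. The formal charges on N6 and C2 are gone on this side, so the product as drawn is neutral at every atom.

Two conventions for everything below. Throughout these notes, energies are given in electronic energy at B3LYP-D3(BJ)/def2-SVP in the gas phase and a barrier is counted from the minimum at the reactant end of the path, unless something else is named. Also, by bond order is meant the Wiberg bond order in the IAO basis.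

The bond to watch along the path is the new one, C3-C1. 26% of the way along the stretch of the path in which the bonds change, the electronic energy at B3LYP-D3(BJ)/def2-SVP in the gas phase lies 12.7 kcal/mol above the minimum at the reactant end of the path; C3-C1 measures 2.51 Å (bond order 0.23).

Where does the transition state lie? The transition state comes at 33% of the stretch of the path in which the bonds change.

How high is that saddle point? The climb comes out as a barrier of 13.0 kcal/mol at B3LYP-D3(BJ)/def2-SVP in the gas phase, in electronic energy, above the minimum at the reactant end of the path. Right beside it stands a barrier of 12.1 kcal/mol at ωB97M-V/def2-TZVP//B3LYP-D3(BJ)/def2-SVP in the gas phase, in electronic energy, above the minimum at the reactant end of the path.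

How far has the forming bond come at the transition state? At the transition state the forming bond stands at 25% of its change in bond order; under 40% counts as early and over 60% as late, so it is early; the per cent of the stretch measures something else, the place on the way. The path has a single stage.

Past the saddle point, the atoms to look at are still C3 and C1. 49% of the way along the stretch of the path in which the bonds change, the electronic energy at B3LYP-D3(BJ)/def2-SVP in the gas phase lies 10.9 kcal/mol above the minimum at the reactant end of the path; C3-C1 measures 2.23 Å (bond order 0.48).

The path goes on beyond the point at 49% of that stretch: the energy there is still 48.4 kcal/mol above the minimum at the product end of the path. The calculation gives a -37.5 kcal/mol reaction energy at B3LYP-D3(BJ)/def2-SVP in the gas phase, in electronic energy, between the minima at the two ends of the path.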